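`C[S@:4]([CH2:9][C:3](C(F)F)=[CH2:8])=[O:6]`

What does replacing the formyl group on C3 by a difluoromethyl group do to the barrier and to the transition state of the step in which O6 bonds to C8 and S4 leaves C9?

The difluoromethyl member is drawn as `C[S@:4]([CH2:9][C:3](C(F)F)=[CH2:8])=[O:6]>>C[S:4][O:6][CH2:8][C:3](C(F)F)=[CH2:9]`, and the formyl member as `C[S@:4]([CH2:9][C:3](C=O)=[CH2:8])=[O:6]>>C[S:4][O:6][CH2:8][C:3](C=O)=[CH2:9]`. In both reactants S4 carries a methyl group, O6 and C9, and C9 is joined to C3, which is double-bonded to C8. In the same step C8-O6 forms and C9-S4 breaks. C3-C9 rises to a double bond, C8-C3 drops to a single bond, and S4-O6 drops to a single bond. In the product S4 keeps its methyl group and its bond to O6, and O6 is joined to C8. At the transition state the reacting atoms form a ring of five atoms.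

The two reactions differ in the group on C3 and in nothing else. C3 is the end of neither the forming nor the breaking bond, yet it is bonded to C8 and to C9, the carbon ends of those two bonds. Three questions are open. How high is the barrier in each member? How do C8-O6 and C9-S4 stand at each transition state? Where does each member end once the step is over?

Unless something else is named, an energy here is an electronic energy at ωB97M-V/def2-TZVP on geometries from B3LYP-D3(BJ)/def2-SVP in the gas phase and a barrier is counted from the reactant at its lowest located minimum. In the calculation, going from the formyl member to the difluoromethyl member raises the barrier in electronic energy above the reactant at its lowest located minimum at ωB97M-V/def2-TZVP//B3LYP-D3(BJ)/def2-SVP in the gas phase by 2.7 kcal/mol, from 24.2 kcal/mol to 26.9 kcal/mol. Beside it, the barrier in electronic energy above the reactant at its lowest located minimum at B3LYP-D3(BJ)/def2-SVP in the gas phase for the difluoromethyl member, 14.6 kcal/mol, is higher than that for the formyl member, 13.2 kcal/mol.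

Now the two transition states, one bond at a time. C8 is the carbon that meets O6. How long is C8-O6 at each saddle point? C8-O6 at the transition state of the difluoromethyl member, 2.02 Å, is longer than that bond at the transition state of the formyl member, 1.91 Å. The other carbon next to C3 is C9, the atom that parts from S4. How long is C9-S4? C9-S4 at the transition state of the difluoromethyl member, 2.46 Å, is longer than that bond at the transition state of the formyl member, 2.34 Å.

Lengths are one measure, bond orders another. Bond orders are Wiberg bond orders in the IAO basis, at B3LYP-D3(BJ)/def2-SVP. How far have the two bonds come at the saddle point? The mean share of their change in bond order that the two forming and breaking bonds have made at the transition state of the formyl member, 46%, and that at the transition state of the difluoromethyl member, 47%, are about the same. How evenly do they change? The synchronicity at the transition state of the difluoromethyl member, 0.85, is smaller than that at the transition state of the formyl member, 0.97. Looking inside one member, C8-O6 and C9-S4 are about equally far along at the transition state of the formyl member. As for the place of the saddle point on the path, the transition state is central in both members.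

Where does the step end? The reaction energy in electronic energy between the reactant and the product, each at its lowest located minimum at ωB97M-V/def2-TZVP//B3LYP-D3(BJ)/def2-SVP in the gas phase for the difluoromethyl member, 2.3 kcal/mol, is lower than that for the formyl member, 3.5 kcal/mol.

Does the C8-O6 distance at the transition state go along with the barrier in this pair?

In this pair the lower barrier in electronic energy above the reactant at its lowest located minimum at ωB97M-V/def2-TZVP//B3LYP-D3(BJ)/def2-SVP in the gas phase goes with the shorter C8-O6 distance at the transition state.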